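What can be read off the drawing before any number is asked for? The reactant `C/[CH:3]=[C:7](N)/[CH:6]=[C:8](/C)N` is a chain of four reacting carbons, C3, C7, C6 and C8, written with labels as `C/[CH:3]=[C:7](N)/[CH:6]=[C:8](/C)N`. C3 carries a methyl group and a hydrogen. C7 carries an amino group. C6 carries only hydrogen. C8 carries an amino group and a methyl group. The product `C[CH:3]1[CH:6]2[C:8](C)(N)[C:7]12N` holds two fused three-membered rings. To get there, C7-C8 forms and C6-C3 forms. C7-C3 drops to a single bond, and C8-C6 drops to a single bond. No bond of the chain breaks, and the four reacting atoms make up a ring of four in the transition state.

What would one guess from this alone? The forecaster reasoned that joining the two amino-bearing carbons should be the harder union. It expected the two carbons free of amino groups to meet more easily, so that C6-C3 would change before C7-C8. The forecaster thought that whatever charge or spin develops would rest best on the amino-bearing carbons. It expected a transition state close to the product, since the forecaster judged the cage costly to build and the closure disfavoured by orbital symmetry. The second bond should, in the forecaster's view, close in the same continuous motion, so that the path would run without a pause. The forecaster held that the amino groups would soften the cost of the closure, and it guessed the barrier on those grounds.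

Each of these guesses needs a number. Two conventions have to be known beforehand: energies are given in electronic energy at B3LYP-D3(BJ)/def2-SVP in the gas phase, unless something else is named, and a barrier is counted from the minimum at the reactant end of the path; and bond orders are Wiberg bond orders in the IAO basis.

Where do the two pairs of carbons stand at the start of the stretch? The calculation gives the answer for both distances: 1% into the stretch of the path in which the bonds change, the electronic energy at B3LYP-D3(BJ)/def2-SVP in the gas phase stands at 38.0 kcal/mol above the minimum at the reactant end of the path; C7-C8 is 2.36 Å long (bond order 0.04), C6-C3 is 2.40 Å long (0.07).

Where is the top of the path? According to the calculation, the transition state lies at 74% of the stretch of the path in which the bonds change. On its position: the blind forecast that the transition state would be late holds: judged by how far the bond changes have come, the transition state is late.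

How do the two new bonds compare at that top? The calculation finds that C7-C8 is further along than C6-C3 at the transition state. A sceptic would ask whether the whole path shows a sequence. For each bond the calculation marks a midpoint: C7-C8 is half changed at 58% of the stretch of the path in which the bonds change, and C6-C3 is half changed at 68% of that stretch. On the sequence: the blind forecast that C6-C3 would change before C7-C8 along the path has the numbers leaning against it: they put C7-C8 ahead, though not by enough on every measure for a firm call.

Is there a pause between the two closures? On the shape of the path: the forecast that the path would run in one stage holds: along the path the bonds change in one stage.

How high is the top? The calculation gives an 80.0 kcal/mol barrier in electronic energy above the minimum at the reactant end of the path at B3LYP-D3(BJ)/def2-SVP in the gas phase. On the same geometries a second level gives a 77.6 kcal/mol barrier in electronic energy above the minimum at the reactant end of the path at ωB97M-V/def2-TZVP//B3LYP-D3(BJ)/def2-SVP in the gas phase. On the height: the blind forecast of 40.0 kcal/mol for the barrier in electronic energy above the minimum at the reactant end of the path at B3LYP-D3(BJ)/def2-SVP in the gas phase came out 40.0 kcal/mol too low.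

What remains to be looked at is the product end, where both new distances and the energy can be checked once again: 99% into the stretch of the path in which the bonds change, the electronic energy at B3LYP-D3(BJ)/def2-SVP in the gas phase stands at 58.2 kcal/mol above the minimum at the reactant end of the path; C7-C8 is 1.55 Å long (bond order 0.88), C6-C3 is 1.70 Å long (0.88).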